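Bonds to track in `C[CH:6]1[N:8](O)[CH2:2][CH2:1]1>>C/[CH:6]=[N:8]\O.[CH2:2]=[CH2:1]`: C6-C1, C2-N8, C2-C1 and C6-N8. What changes in this step is this: a carbon-carbon bond breaks, a carbon-nitrogen bond breaks, a carbon-carbon single bond becomes a double bond and a carbon-nitrogen single bond becomes a double bond; the class of this step holds steps that start from one molecule, taken from two public data sets and computed anew, that share one pattern of such changes with it. In the steps of one class the same bonds change and the same ones share an atom; the members have at most 9 non-hydrogen atoms.

Note to self on the drawing. The reactant is one neutral molecule, an azetidine: a saturated four-membered ring that runs N8, C6, C1, C2 and back to N8. All four ring atoms are reacting atoms. N8 carries a hydroxyl group, whose oxygen has no label. C6 carries a methyl group and one hydrogen. C1 and C2 are plain methylene carbons with two hydrogens each.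

Now the changes. C6-C1 breaks and C2-N8 breaks; these are opposite edges of the ring and share no atom. C2-C1 rises to a double bond, and C6-N8 rises to a double bond; these are the other pair of opposite edges. Each pair of atoms bonded in the products is already bonded in the reactant, and the one ring opens into two molecules.

New in the products: ethene, whose two methylene ends are C1 and C2, and an oxime with a double bond between C6 and N8. C6 now bears the methyl group and its hydrogen, N8 the hydroxyl group, and as drawn those two groups stand on the same side of the double bond.

The two barriers told here count from the minimum at the reactant end of the path; in this class one molecule passes through the saddle point; all at B3LYP-D3(BJ)/def2-SVP, geometries and harmonic frequencies too, as an ideal gas at 298.15 K and 1 atm. Zero-point energy, thermal enthalpy and entropy all change on the way up; the first two changes, and minus the temperature times the third, make the electronic barrier a free energy of activation. In electronic energy the barrier is 78.7 kcal/mol, in free energy 74.1 kcal/mol: this step's correction comes to -4.6 kcal/mol. By itself the entropy term is -1.2 kcal/mol: on one molecule's way to the saddle point, translation and nearly all rotation stay as they were. Over 77 counted steps of the class: a median correction of -3.5 kcal/mol, -4.7 kcal/mol to -2.2 kcal/mol for four in five; this step's correction lies inside that range. On a further step of the class take 3.5 kcal/mol off the electronic barrier and keep a margin of 1.3 kcal/mol: that held in at least four of five counted steps. Tried on this step: 78.7 kcal/mol with 3.5 kcal/mol taken off comes to 75.2 kcal/mol; the calculation gives 74.1 kcal/mol: 1.1 kcal/mol off, inside the margin.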